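Here is the step: `[Pd:1]([Br:4])([C@@H:3]([CH2:5]c1cccc2C(=O)/C(=N/Nc3c(Cl)cccc3)C(Nc21)=O)C(=O)OC)<-[P:2](C)(C)c1ccccc1>>[PdH:1]<-1(<-[CH:5](=[CH:3]1C(OC)=O)c1cccc2C(/C(=N/Nc3ccccc3Cl)C(Nc12)=O)=O)([Br:4])<-[P:2](c1ccccc1)(C)C`. Start at the far end, at the chlorophenyl ring, with its chlorine next to the attachment point. Its nitrogen chain, a hydrazone, leads to a ring carbon. That ring holds a ketone and an amide and is fused to a benzene ring. The benzene ring carries C5, which holds H5 and bonds to C3. C3 carries the methyl ester and sits on Pd1, where the walk ends. The origin of both geometries and energies is a neural network potential, OrbMol v2. In the starting complex Pd1 bears dimethylphenylphosphine and bromide. What happens here is a beta-hydride elimination at palladium. An arrow shows a ligand atom that lends electrons to the metal, and neighbouring carbons with arrows are held side-on as one unit. In the drawing Pd1-H5 forms while C5-H5 breaks; C5 joins Pd1 as part of the bound alkene. In the end structure C3 and C5 share a double bond, with the ester on C3 and the aryl ring on C5. The hydrazone, the ketone and the amide come through as drawn, leaving the action to a handful of atoms around Pd1. Though it is not drawn, at the start H5 and C5 are already held by Pd1, an agostic contact.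

The drawing still leaves some things open, and I want to take them one at a time. What sits opposite what on Pd1? On Pd1, C3 lies opposite P2 at the start and the former H5 opposite Br4 at the end, and no rearranged form was calculated. Which way do the ester and the aryl ring point across the new alkene? The bound alkene ends with its two groups on opposite sides of the double bond.

Now the shape. How far has H5 travelled by the saddle point? C5-H5 is 1.22 Å at the start and 1.68 Å in the transition structure. Pd1-H5 goes from 1.56 Å in the transition structure to 1.54 Å at the end. What happens to the hold of the carbons on the metal? Pd1-C5 is 2.29 Å at the start and 2.26 Å at the saddle. Pd1-C3 is 2.04 Å at the start, 2.15 Å in the transition state and 2.27 Å at the end. How does the bond between those carbons respond? C3-C5 stands at 1.41 Å at the transition state, against 1.49 Å at the start and 1.37 Å at the end. And what do the other ligands do meanwhile? At the saddle point Pd1-P2 measures 2.29 Å; it is 2.35 Å at the start and 2.25 Å at the end. Pd1-Br4 is 2.43 Å at the start, 2.47 Å in the transition structure and 2.51 Å at the end.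

On to the energies. OrbMol v2 imitates ωB97M-V/def2-TZVPD; a small network trained at this level on like steps corrected the electronic energies. Zero-point energy is missing from the electronic energies, while a hydrogen moves in this step. Counting starts at the starting minimum, in gas-phase electronic energy. The path crosses a saddle point 2.1 kcal/mol above the start. The path was traced from one starting conformer. End minus start is -0.9 kcal/mol, too little to call one the lower. One barrier of the step, forward or back, lies near the method's error. The earlier and later steps of the cycle were not computed.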